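What is the barrier of the step `COCc1cccc[n:5]1.C1C[CH:1]([Br:4])C1>>COCc1cccc[n+:5]1[CH:1]1CCC1.[Br-:4]`, and how does the quoted number change with the way it is counted?

As drawn, N5 is the ring nitrogen of a pyridine, and the ring carbon next to it carries a methoxymethyl group. C1 is a secondary carbon in a four-membered ring, and it bears Br4. The N5-C1 bond forms and the C1-Br4 bond breaks. The right-hand side shows a positive charge on the ring nitrogen and a bromide anion. As drawn, from left to right, this step is a Menshutkin-type alkylation of an azine at nitrogen by an alkyl halide.

The forecaster reasoned that the small ring at C1 would resist the widened angle needed at the transition state. The forecaster expected the methoxymethyl group to stand in the way of the approach to N5. The barrier should then lie clearly above that of a pyridine attacking a primary halide. For the products, the forecaster reasoned that the polar medium would stabilise the separated ions. The forecaster thought that the methoxymethyl group beside the new substituent on N5 would keep the driving force small. It expected the weaker bond from a secondary carbon to nitrogen to do the same. It expected a slightly downhill reaction.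

Now the numbers. Barriers are counted from the separated molecules; unless something else is named they are given in electronic energy, in a conductor-like polarizable continuum model of acetonitrile, at ωB97M-V/def2-TZVP//B3LYP-D3(BJ)/ma-def2-SVP (with p functions on hydrogen); the geometries were optimised in that medium too. The calculation gives a barrier of 22.0 kcal/mol in electronic energy above the separated molecules at ωB97M-V/def2-TZVP//B3LYP-D3(BJ)/ma-def2-SVP (with p functions on hydrogen) in a conductor-like polarizable continuum model of acetonitrile. The blind forecast of 30.0 kcal/mol for the barrier in electronic energy above the separated molecules at ωB97M-V/def2-TZVP//B3LYP-D3(BJ)/ma-def2-SVP (with p functions on hydrogen) in a conductor-like polarizable continuum model of acetonitrile lies 8.0 kcal/mol over the calculated value.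

The next thing to vary is the level of theory. Keeping the structures of the saddle point and of the minima on both sides as B3LYP-D3(BJ)/ma-def2-SVP (with p functions on hydrogen) gave them, the barrier in electronic energy above the separated molecules in a conductor-like polarizable continuum model of acetonitrile is 15.9 kcal/mol at B3LYP-D3(BJ)/ma-def2-SVP (with p functions on hydrogen), 23.2 kcal/mol at M06-2X/def2-TZVP, 22.3 kcal/mol at ωB97X-D/def2-TZVP and 22.0 kcal/mol at ωB97M-V/def2-TZVP.

The medium is the last thing to vary, and three continuum models stand side by side. Going from the gas phase to a conductor-like polarizable continuum model of dichloromethane at B3LYP-D3(BJ)/ma-def2-SVP (with p functions on hydrogen), both on the geometries optimised in a conductor-like polarizable continuum model of acetonitrile, in electronic energy, lowers the barrier, counted from the separated molecules, by 6.7 kcal/mol. Next, going from the gas phase to a conductor-like polarizable continuum model of acetonitrile at B3LYP-D3(BJ)/ma-def2-SVP (with p functions on hydrogen), both on the geometries optimised in a conductor-like polarizable continuum model of acetonitrile, in electronic energy, lowers the barrier, counted from the separated molecules, by 7.6 kcal/mol. Last, going from the gas phase to a conductor-like polarizable continuum model of water at B3LYP-D3(BJ)/ma-def2-SVP (with p functions on hydrogen), both on the geometries optimised in a conductor-like polarizable continuum model of acetonitrile, in electronic energy, lowers the barrier, counted from the separated molecules, by 7.8 kcal/mol.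

That leaves the question of where the step leads. The step comes with a reaction energy of -18.4 kcal/mol in electronic energy between the minima at the two ends of the path at ωB97M-V/def2-TZVP//B3LYP-D3(BJ)/ma-def2-SVP (with p functions on hydrogen) in a conductor-like polarizable continuum model of acetonitrile. The same two minima give a reaction energy of -21.6 kcal/mol in electronic energy between the minima at the two ends of the path at B3LYP-D3(BJ)/ma-def2-SVP (with p functions on hydrogen) in a conductor-like polarizable continuum model of acetonitrile. The two sides taken apart give a reaction energy of -15.0 kcal/mol in electronic energy between the separate, relaxed molecules of the two sides at ωB97M-V/def2-TZVP//B3LYP-D3(BJ)/ma-def2-SVP (with p functions on hydrogen) in a conductor-like polarizable continuum model of acetonitrile. The blind forecast of -3.0 kcal/mol for the reaction energy in electronic energy between the separate, relaxed molecules of the two sides at ωB97M-V/def2-TZVP//B3LYP-D3(BJ)/ma-def2-SVP (with p functions on hydrogen) in a conductor-like polarizable continuum model of acetonitrile lies 12.0 kcal/mol over the calculated value.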